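What could be seen before any calculation, and what could not? The forecaster had the two reactants, `C[C:5](O)=[O:8]` and `C[CH2:1][CH2:6][NH2:9]`, the two products, `[NH:9]=[CH2:6]` and `C[C:5](O)([OH:8])[CH2:1]C`, and the bonds that change. C1-C5 forms and H9-O8 forms. C6-C1 breaks and N9-H9 breaks. In the drawn structures C6-N9 rises to a double bond, and C5-O8 drops to a single bond. The reacting atoms form a ring of six atoms at the transition state. No energy and no distance at the saddle point could be seen.

How did the reasoning toward a barrier run? The forecaster reasoned that the carboxyl carbon would be a poor electrophile, since its hydroxyl group should donate into it. It reasoned that C1 would have to carry carbanion character between its two carbon partners. The forecaster judged the handing over of such an alkyl carbon inside the ring to be costly in itself. It thought a simple amine would be a weak proton donor. From these reasons the forecaster expected a high barrier.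

What of the geometry? The forecaster expected the carbon migration to dominate at the top of the barrier, so that C6-C1 should be strongly stretched there. It reasoned that O8 would become basic and N9 acidic as C1 attacked C5. The forecaster concluded that H9 should then sit closer to oxygen than to nitrogen. It expected an energetically unfavourable step, and with both breaking bonds advanced it guessed a late transition state.

The energies are electronic energies at B3LYP-D3/TZVP in the gas phase, each side as the set optimised it, each molecule on its own: the energies and the saddle point come from the RGD1 data set, which assigned the saddle point to this reaction with a trained classifier and reports no path followed from it at a DFT level. Ours are the bond orders (Wiberg, IAO basis) and the IAO charges, at B3LYP-D3(BJ)/def2-SVP on the set's geometries.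

What has to be known about the carbon that changes partners? The distance to the carbon it leaves comes up as the opening question, and the optimised saddle point shows C6-C1 measuring 2.51 Å at the transition state. On that distance, the forecast of 2.20 Å for C6-C1 is 0.31 Å shorter than the calculated value. The bond to its new partner appears as C1-C5 measuring 2.13 Å.

Where does the proton stand? The computed geometry has N9-H9 measuring 1.08 Å, with H9-O8 measuring 1.47 Å. The forecast of 1.45 Å for N9-H9 is 0.37 Å longer than the calculated value.

Lengths alone do not say what share of its change each bond has made, and the bond orders speak to that. For the two carbon-carbon bonds, C6-C1 has made 72% of its change in bond order, and C1-C5 has made 48% of its change in bond order. For the two bonds to H9, N9-H9 has made 28% of its change in bond order, and H9-O8 has made 25% of its change in bond order. Set side by side, at the transition state, N9-H9 is less advanced than C6-C1. The two bonds that change only in order stand as C6-N9 with a bond order of 1.59 at the transition state and C5-O8 with a bond order of 1.40. How evenly do the bonds share the change? The calculation reports a synchronicity of 0.74 at the transition state. Over the ring, on average the four forming and breaking bonds stand at 43% of their change in bond order at the transition state. As to the look of the saddle point, the blind forecast that the transition state would be late does not hold: the saddle point is central.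

How do the two sides compare in energy? The data set's structures yield a reaction energy that comes to 22.0 kcal/mol. For the way back there is a 47.9 kcal/mol reverse barrier above the separate products. How high, finally, is the forward climb? The answer is a barrier of 69.9 kcal/mol above the separate reactants. Concerning this height, the blind forecast of 70.0 kcal/mol for the barrier lies 0.1 kcal/mol over the calculated value and counts as a hit. A second calculation, at the more reliable ωB97M-V/def2-TZVP//B3LYP-D3(BJ)/def2-SVP and with each molecule at its lowest located minimum, gives this step a forward barrier of 83.2 kcal/mol.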